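`[CH2:8]=[NH+:7][CH2-:2].CC(C)(C)[CH:4]=[CH2:5]`

Start from the drawing: C2, N7 and C8 of one partner carry hydrogens and nothing else, while C4 of the alkene bears a tert-butyl group and C5 is a bare methylene end. Written out, the step is `[CH2:8]=[NH+:7][CH2-:2].CC(C)(C)[CH:4]=[CH2:5]>>CC(C)(C)[C@@H:4]1[CH2:2][NH:7][CH2:8][CH2:5]1`.

As drawn, from left to right, this step is a 1,3-dipolar cycloaddition of an azomethine ylide to an alkene.

The new bonds are C8-C5 and C2-C4, and C5-C4 and N7-C8 each drop to a single bond. The product is a five-membered ring holding N7, with the tert-butyl group on C4. The transition state here is exo, and its reacting atoms form a ring of five atoms.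

The forecaster reasoned that an ylide with only hydrogens on it would be highly reactive. It expected a low barrier for such a dipole meeting an unactivated alkene. The forecaster judged the tert-butyl group almost neutral electronically. The barrier should then stay close to that of the parent ylide with ethylene, raised slightly by the group on C4. The forecaster reasoned that two new carbon-carbon sigma bonds would replace one pi bond and the charge-separated ylide system. It expected gauche interactions of the tert-butyl group with the ring to trim that gain slightly.

Now the numbers: barriers are counted from the separated molecules; unless something else is named they are given in electronic energy, in the gas phase, at ωB97M-V/def2-TZVP//B3LYP-D3(BJ)/def2-SVP. The calculation arrives at a 2.4 kcal/mol barrier in electronic energy above the separated molecules at ωB97M-V/def2-TZVP//B3LYP-D3(BJ)/def2-SVP in the gas phase. On the height of the climb, the blind forecast of 8.5 kcal/mol for the barrier in electronic energy above the separated molecules at ωB97M-V/def2-TZVP//B3LYP-D3(BJ)/def2-SVP in the gas phase was 6.1 kcal/mol too high.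

Zero-point energy is the vibrational energy that a molecule keeps even at absolute zero. With that term included, the saddle point stands at a 4.2 kcal/mol barrier in electronic energy with zero-point energy above the separated molecules at ωB97M-V/def2-TZVP//B3LYP-D3(BJ)/def2-SVP in the gas phase. The next rung of the ladder is a 3.3 kcal/mol barrier in enthalpy above the separated molecules at ωB97M-V/def2-TZVP//B3LYP-D3(BJ)/def2-SVP in the gas phase. After that comes a 16.1 kcal/mol barrier in free energy (harmonic, 1 atm) above the separated molecules at ωB97M-V/def2-TZVP//B3LYP-D3(BJ)/def2-SVP in the gas phase. With the low modes treated differently, the figure is a 16.4 kcal/mol barrier in free energy (low modes after Grimme, 1 atm) above the separated molecules at ωB97M-V/def2-TZVP//B3LYP-D3(BJ)/def2-SVP in the gas phase. Changing the standard state brings us to a 14.2 kcal/mol barrier in free energy (harmonic, 1 M) above the separated molecules at ωB97M-V/def2-TZVP//B3LYP-D3(BJ)/def2-SVP in the gas phase. Its low-mode partner is a 14.5 kcal/mol barrier in free energy (low modes after Grimme, 1 M) above the separated molecules at ωB97M-V/def2-TZVP//B3LYP-D3(BJ)/def2-SVP in the gas phase.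

So far every number has had one starting point. The two partners can also settle into a shared minimum before they react, and a barrier can start there. From that minimum the climb comes out as an 8.0 kcal/mol barrier in electronic energy above the complex of the two partners at ωB97M-V/def2-TZVP//B3LYP-D3(BJ)/def2-SVP in the gas phase. One more from the same start is an 11.3 kcal/mol barrier in free energy (harmonic, 1 M) above the complex of the two partners at ωB97M-V/def2-TZVP//B3LYP-D3(BJ)/def2-SVP in the gas phase.

Last, where the step leads. The calculation lands on a reaction energy in electronic energy between the minima at the two ends of the path at ωB97M-V/def2-TZVP//B3LYP-D3(BJ)/def2-SVP in the gas phase that comes to -66.1 kcal/mol. The geometry level on its own has a reaction energy in electronic energy between the minima at the two ends of the path at B3LYP-D3(BJ)/def2-SVP in the gas phase that comes to -57.2 kcal/mol. The third figure is a reaction energy in electronic energy between the separate, relaxed molecules of the two sides at ωB97M-V/def2-TZVP//B3LYP-D3(BJ)/def2-SVP in the gas phase that comes to -72.1 kcal/mol. For the overall balance, the blind forecast of -57.0 kcal/mol for the reaction energy in electronic energy between the separate, relaxed molecules of the two sides at ωB97M-V/def2-TZVP//B3LYP-D3(BJ)/def2-SVP in the gas phase was 15.1 kcal/mol too high.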